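The question is how high the barrier of this step is, and what the word barrier stands for once a kind of energy is chosen.

The step as drawn is `o1[cH:5][cH:2][cH:1][cH:6]1.N#C/[CH:9]=[CH:7]/C(F)(F)F>>N#C[C@@H:9]1[C@@H:5]2O[C@@H:6]([CH:1]=[CH:2]2)[C@H:7]1C(F)(F)F`. In `[cH:1]1[cH:2][cH:5]o[cH:6]1`, C5 and C6 are the two ring carbons bonded to the oxygen, and C2 and C1 lie between them. In `N#C/[CH:9]=[CH:7]/C(F)(F)F`, C9 bears the cyano group and C7 bears the trifluoromethyl group, and a double bond joins the two carbons. As drawn, from left to right, this step is a Diels-Alder reaction. Two bonds form, C5-C9 and C6-C7. C9-C7 drops to a single bond, C5-C2 and C1-C6 drop to single bonds, and C2-C1 rises to a double bond. In the product the oxygen bridges C5 and C6 across a six-membered carbon ring.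

The forecaster reasoned that the five-membered ring should be a poor diene, and that breaking up its stabilization would cost energy at the transition state. The forecaster expected the cyano group to withdraw electrons and the trifluoromethyl group to add to that withdrawal, and it reasoned that the narrow frontier gap would bring the barrier down. The forecaster argued that two new sigma bonds in place of two pi bonds should release energy, but it expected the lost ring stabilization and the bicyclic framework to take much of that back. It guessed that the balance would still be a release of energy.

Barriers are counted from the separated molecules; unless something else is named they are given in electronic energy, in the gas phase, at ωB97M-V/def2-TZVP//B3LYP-D3(BJ)/def2-SVP. The transition state here is exo, with the cyano group as reference, and its reacting atoms form a ring of six atoms. The calculation finds a barrier of 14.7 kcal/mol in electronic energy above the separated molecules at ωB97M-V/def2-TZVP//B3LYP-D3(BJ)/def2-SVP in the gas phase. The blind forecast of 19.0 kcal/mol for the barrier in electronic energy above the separated molecules at ωB97M-V/def2-TZVP//B3LYP-D3(BJ)/def2-SVP in the gas phase was 4.3 kcal/mol too high.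

Now the kinds of energy, taken in turn. Zero-point energy enters next, and the saddle point then has a barrier of 16.1 kcal/mol in electronic energy with zero-point energy above the separated molecules at ωB97M-V/def2-TZVP//B3LYP-D3(BJ)/def2-SVP in the gas phase. Enthalpy comes next, with a barrier of 15.4 kcal/mol in enthalpy above the separated molecules at ωB97M-V/def2-TZVP//B3LYP-D3(BJ)/def2-SVP in the gas phase. The harmonic free energy brings a barrier of 29.3 kcal/mol in free energy (harmonic, 1 atm) above the separated molecules at ωB97M-V/def2-TZVP//B3LYP-D3(BJ)/def2-SVP in the gas phase. Going from electronic energy to free energy (harmonic, 1 atm) at B3LYP-D3(BJ)/def2-SVP in the gas phase raises the barrier, counted from the separated molecules, by 14.5 kcal/mol. Treating the low modes after Grimme leaves a barrier of 29.6 kcal/mol in free energy (low modes after Grimme, 1 atm) above the separated molecules at ωB97M-V/def2-TZVP//B3LYP-D3(BJ)/def2-SVP in the gas phase.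

The standard state used for dissolved species puts every molecule at a concentration of a mole per litre. Harmonic modes on that standard state yield a barrier of 27.4 kcal/mol in free energy (harmonic, 1 M) above the separated molecules at ωB97M-V/def2-TZVP//B3LYP-D3(BJ)/def2-SVP in the gas phase. Low modes after Grimme then complete the series with a barrier of 27.7 kcal/mol in free energy (low modes after Grimme, 1 M) above the separated molecules at ωB97M-V/def2-TZVP//B3LYP-D3(BJ)/def2-SVP in the gas phase.

The step ends in `N#C[C@H]1[C@H](C(F)(F)F)[C@@H]2C=C[C@H]1O2`. Its path closes with a reaction energy of -4.3 kcal/mol in electronic energy between the minima at the two ends of the path at B3LYP-D3(BJ)/def2-SVP in the gas phase. The same two minima have a reaction energy of -11.1 kcal/mol in electronic energy between the minima at the two ends of the path at ωB97M-V/def2-TZVP//B3LYP-D3(BJ)/def2-SVP in the gas phase. The separated sides have a reaction energy of -16.4 kcal/mol in electronic energy between the separate, relaxed molecules of the two sides at ωB97M-V/def2-TZVP//B3LYP-D3(BJ)/def2-SVP in the gas phase. The blind forecast of -12.0 kcal/mol for the reaction energy in electronic energy between the separate, relaxed molecules of the two sides at ωB97M-V/def2-TZVP//B3LYP-D3(BJ)/def2-SVP in the gas phase was 4.4 kcal/mol too high.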